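The bonds to be made and broken are read off the labelled reaction `[H]/N=[C:3]1/C[CH:8]=[C:6](O)[C:1]1=O>>[H]/N=[C:3]1/C[CH:8]1[C:6](O)=[C:1]=O`. Sorted by what happens to the bonds, this step stands with steps that start from one molecule, from two public data sets, recomputed at one level, in which likewise a carbon-carbon bond forms, a carbon-carbon bond breaks, a carbon-carbon single bond becomes a double bond and a carbon-carbon double bond becomes a single bond. The sorting looks at the changing bonds and at which of them share an atom, at nothing beyond in the molecule; the members hold up to 10 non-hydrogen atoms. The bond to be made is C3-C8, the bond to be broken is C1-C3, and C3 is the atom they share. The reactant is a five-membered carbocycle built from C1, C3, C6, C8 and one methylene carbon. C1 is a ketone carbon: it bears a doubly bonded oxygen and is joined to C3 and C6. C3 carries an imino group, whose nitrogen bears one hydrogen, and its ring neighbours are C1 and the methylene carbon. C6 bears a hydroxyl group and is doubly bonded to C8, which bears one hydrogen and is the methylene carbon's other neighbour. C3 and C8 therefore stand one carbon apart in the ring, and the new bond joins them across that carbon. C1-C6 rises to a double bond, and C6-C8 drops to a single bond. The product holds a new three-membered ring of C3, C8 and the methylene carbon, with the imino group on C3. On C8 it carries a ketene group, in which C6 bears the hydroxyl group and C1 bears the doubly bonded oxygen as its one substituent beyond C6. The two barriers told here count from the minimum at the reactant end of the path; in this class one molecule passes through the saddle point; all at B3LYP-D3(BJ)/def2-SVP, geometries and harmonic frequencies too, as an ideal gas at 298.15 K and 1 atm. A Gibbs free energy of activation adds to the electronic barrier the changes in zero-point energy, thermal enthalpy and, times minus the temperature, entropy. In free energy the barrier of this step reads 84.7 kcal/mol, in electronic energy 88.6 kcal/mol: they differ by the correction, -3.9 kcal/mol. By itself the entropy term is -0.9 kcal/mol: on one molecule's way to the saddle point, translation and nearly all rotation stay as they were. -2.1 kcal/mol is the median correction over 812 of the class's steps, and -3.8 kcal/mol to -0.1 kcal/mol holds four in five of them; the step told here lies under that range. A margin of 2.0 kcal/mol around the electronic barrier less 2.1 kcal/mol took in at least four in five of these steps: keep it for a further step. 88.6 kcal/mol less 2.1 kcal/mol leaves 86.5 kcal/mol; computed: 84.7 kcal/mol; the gap, 1.8 kcal/mol, lies inside the margin; the margin is the longer of that range's two sides from the median, so a step beyond the end nearer the median can still lie inside it.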